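The forecaster could see the two structures, the bonds that change, the level of theory, the medium and the question asked; it could see no number of the calculation, neither an energy nor a distance. The reaction as drawn is `CCOc1cc[n:1]cc1.C[CH2:3][Cl:9]>>CCOc1cc[n+:1]([CH2:3]C)cc1.[Cl-:9]`. As drawn, from left to right, this step is a Menshutkin-type alkylation of an azine at nitrogen by an alkyl halide. Partner A is `CCOc1cc[n:1]cc1`, which bears N1, and partner B is `C[CH2:3][Cl:9]`, which bears C3 and Cl9. The six-membered ring of partner A carries its nitrogen N1 opposite the ring carbon that bears the ethoxy group. In partner B, C3 is a primary carbon, joined to a methyl group and to Cl9. Both reactants are neutral as drawn. N1-C3 forms and C3-Cl9 breaks in the same step, and the drawn products are a cation with a formal positive charge on N1 and a chloride anion.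

From these structures the forecaster reasoned that the lone pair of N1 would attack C3 and push out Cl9. The forecaster reasoned that the ethoxy group opposite N1 would feed electron density into the ring. The lone pair on N1 should then be more available than in a bare pyridine, and the positive charge developing on N1 should draw support from the oxygen. The forecaster expected both effects to lower the barrier somewhat. The methyl group on C3 should raise it slightly against a methyl halide. Chloride should leave with some reluctance. Neutral molecules would have to separate charge on the way to the transition state, and the forecaster reasoned that a polar medium should stabilise that charge. The forecaster concluded with a single figure for the barrier. For the geometry, the forecaster reasoned that C3-Cl9 would be stretched well past its normal length at the transition state. N1-C3 should still be long at that point, clearly above its final length. The forecaster judged that the two bonds would balance into a central transition state. A single length for each bond would complete the forecast.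

The calculation begins with the separated partners, whose frontier orbitals include the HOMO of partner A at -7.1 eV at B3LYP-D3(BJ)/ma-def2-SVP (with p functions on hydrogen) and the LUMO of partner B at 0.1 eV at B3LYP-D3(BJ)/ma-def2-SVP (with p functions on hydrogen). Across the two molecules, the gap from the HOMO of partner B to the LUMO of partner A at B3LYP-D3(BJ)/ma-def2-SVP (with p functions on hydrogen), 7.5 eV, is larger than the gap from the HOMO of partner A to the LUMO of partner B at B3LYP-D3(BJ)/ma-def2-SVP (with p functions on hydrogen), 7.2 eV. Along the reaction coordinate, the path runs in one stage. Its saddle point carries a single imaginary frequency of 418i cm-1, and of the stretching of the two forming and breaking bonds in the imaginary mode, N1-C3 makes up 47%. The ends of the path supply the scale for the bond lengths, with C3-Cl9 measuring 1.84 Å at the reactant end of the path and N1-C3 measuring 1.48 Å at the product end of the path. The optimised saddle point has N1-C3 measuring 2.24 Å at the transition state; the forecast of 2.05 Å for N1-C3 came out 0.19 Å too short. The same structure has C3-Cl9 measuring 2.34 Å; the forecast of 2.45 Å for C3-Cl9 came out 0.11 Å too long, which counts as a hit. The three reacting atoms enclose an angle N1-C3-Cl9 of 161° at the transition state.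

Lengths are one measure of the saddle point, and electron counts give a second one: the bond orders are of Wiberg's kind, in the IAO basis and the charges are IAO charges, at B3LYP-D3(BJ)/ma-def2-SVP (with p functions on hydrogen). The structure has a bond order of 0.28 for N1-C3 at the transition state and a bond order of 0.47 for C3-Cl9. N1-C3 has made 30% of its change in bond order, and C3-Cl9 has made 51% of its change in bond order. The two forming and breaking bonds have made 40% of their change in bond order on average. The blind forecast that the transition state would be central holds: this is a central transition state. On the same scale, at the transition state, C3-Cl9 is further along than N1-C3, and the calculation assigns a synchronicity of 0.75 at the transition state. The chlorine atom starts as Cl9 with a charge of -0.20 e at the reactant end of the path and reaches the saddle point as Cl9 with a charge of -0.65 e at the transition state. The carbon under attack goes from C3 with a charge of -0.19 e at the reactant end of the path to C3 with a charge of -0.04 e at the transition state.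

The energies of the step remain. Unless something else is named, an energy here is an electronic energy at PBE0-D3(BJ)/def2-TZVP on geometries from B3LYP-D3(BJ)/ma-def2-SVP (with p functions on hydrogen) in a conductor-like polarizable continuum model of acetonitrile, and a barrier is counted from the separated molecules; the geometries were optimised in that medium too. The balance between the two sides of the reaction is a reaction energy of -16.5 kcal/mol in electronic energy between the separate, relaxed molecules of the two sides at PBE0-D3(BJ)/def2-TZVP//B3LYP-D3(BJ)/ma-def2-SVP (with p functions on hydrogen) in a conductor-like polarizable continuum model of acetonitrile. The step itself has a barrier in electronic energy above the separated molecules at PBE0-D3(BJ)/def2-TZVP//B3LYP-D3(BJ)/ma-def2-SVP (with p functions on hydrogen) in a conductor-like polarizable continuum model of acetonitrile that comes to 18.5 kcal/mol. The blind forecast of 24.0 kcal/mol for the barrier in electronic energy above the separated molecules at PBE0-D3(BJ)/def2-TZVP//B3LYP-D3(BJ)/ma-def2-SVP (with p functions on hydrogen) in a conductor-like polarizable continuum model of acetonitrile came out 5.5 kcal/mol too high.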